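The drawing first: `[c:4]1([Cl:1])ccc[n:6][c:5]1-[n:3]1[n:8]cc2c(cc[n:7][c:2]12)-c1cnccc1C`. I walk it from the methyl end. A methyl group sits on a pyridine ring, and that ring is joined carbon to carbon to the six-membered ring of a fused core. This six-membered ring holds N7 and shares an edge with a five-membered ring holding N8 and N3. N3 then carries a second pyridine ring through C5, and that ring is the part that moves, swinging about N3-C5. The step is a biaryl-type turn through the plane. Of the four atoms beside the axis, N8 is bare, C2 belongs to a fused ring, N6 is bare and C4 bears a chlorine. At the saddle point C2 faces N6 and N8 faces C4. A second flat form, C2 beside C4, was left out. These notes follow that path alone. Both energies and geometries rest on a neural network potential, OrbMol v2.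

The forecaster began at C5, whose neighbours differ, and pictured the in-plane form with the chlorine beside N8 and N6 beside C2, near N7. The chlorine against the lone pair of N8 looked to the forecaster like a real clash, though the wide outer angles of the five-membered ring eased it and bond-angle bending could push the atoms apart. The forecaster judged the other edge unfavourable too, with the lone pairs of N6 and N7 pointing at each other across the bay. Seeing no attractive contact on either edge, and little payback from conjugation between electron-poor rings, the forecaster settled on a clearly twisted minimum, somewhat short of perpendicular, as some overlap stayed worthwhile. The forecaster reckoned that passing through the plane meant paying both repulsions at once, partly relieved by in-plane splaying at N3. With a single heavy atom beside the axis and the room given by the five-membered ring, the forecaster took the barrier as modest.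

Now for the calculation. The potential aims to copy ωB97M-V with def2-TZVPD. The points to track are before the turn, at the transition state and after the turn. Energies are gas-phase electronic energy, measured from the first minimum. The path takes a climb of 6.1 kcal/mol to the saddle point. The barrier comes from a single initial conformer. On the barrier the forecaster named 6.0 kcal/mol, which is 0.1 kcal/mol too low. The end minus the start comes to 0.0 kcal/mol, and the two count as level. The twist about N3-C5 is about 65° before the turn, 0° in the transition structure and about 65° after the turn. On the twist at the start the forecaster offered 50°, which is about 15° too narrow. The torsion angle C2-N3-C5-C4 measures 180° in the transition structure. Now the contacts. On the edge where C2 faces N6, the closest contact at the saddle point is N7···N6 at 2.81 Å. At the saddle point, where N8 meets C4, N8···Cl1 is down to 2.88 Å. Last, the geometry at the axis. The angle C2-N3-C5 passes from 127° through 129° at the transition state to 128°. N3-C5 keeps the value 1.42 Å from start to end.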